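Which bonds change when this open chain closes to a ring, and what does each reacting atom carry on either side?

Begin with the groups on the reacting atoms, as the drawing has them: `c1ccc([C:7](=[O:9])[N-:2][N+:6]#[C:8]c2ccccc2)cc1>>c1ccc(-[c:7]2[o:9][c:8](-c3ccccc3)[n:6][n:2]2)cc1`. As drawn, from left to right, this step is a ring closure of an N-acyl nitrile imine to a 1,3,4-oxadiazole.

Take the reactant, `c1ccc([C:7](=[O:9])[N-:2][N+:6]#[C:8]c2ccccc2)cc1`, from its left end. A phenyl group sits on C7, and C7 also carries a double bond to O9 and a single bond to N2. That end is a benzoyl group. N2 bears a formal negative charge and has two neighbours, C7 and N6. N6 bears a formal positive charge and is joined to C8 by a triple bond. C8 carries the other phenyl group and has two neighbours in the reactant, N6 and that phenyl group. The reacting atoms therefore form an open chain of five, O9, C7, N2, N6, C8, with a phenyl group on each of its two carbons and the two charged nitrogens side by side in the middle.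

O9 and C8 are the two ends of that chain, and the one new bond joins them: C8-O9 forms. C7-O9 drops to a single bond. N2-C7 rises to a double bond. C8-N6, a triple bond in the reactant, becomes a double bond. The bonds to the two phenyl groups stay as drawn, and both sides hold the same atoms, so the step rearranges one molecule.

The product, `c1ccc(-[c:7]2[n:2][n:6][c:8](-c3ccccc3)[o:9]2)cc1`, holds one new five-membered ring of one oxygen, two nitrogens and two carbons. N2 and N6 are neutral in it, and O9 now bridges C7 and C8, each of which keeps its phenyl group.

In this class one molecule passes through the saddle point; level, geometries and harmonic frequencies: B3LYP-D3(BJ)/def2-SVP, gas phase; both barriers count from the reactant at its lowest located minimum. The energy that vibrations keep at absolute zero, the zero-point energy, differs between starting point and saddle point: that difference is added. The barrier goes from 6.5 kcal/mol in electronic energy to 6.0 kcal/mol with zero-point energy: by -0.5 kcal/mol. Over 97 counted reactions of the class: a median of -0.4 kcal/mol, -0.5 kcal/mol to -0.3 kcal/mol for four in five. For a further reaction of the class: its electronic barrier less 0.4 kcal/mol, margin 0.1 kcal/mol: enough in at least four of five counted reactions. For this reaction the median correction gives 6.1 kcal/mol, the computed barrier 6.0 kcal/mol: a gap of 0.1 kcal/mol, inside the margin.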